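I start from the drawing: `CC(=O)[C:7]#[N+:8][S-:4].CN(c1ccccc1)[C:3]#[N:5]>>CC(=O)[c:7]1[n:8][s:4][c:3](N(C)c2ccccc2)[n:5]1`. On the left, C7 carries an acetyl group. C7 is triple-bonded to N8, which bears the formal plus charge. S4 hangs on N8 and bears the formal minus charge. So C7, N8 and S4 make a chain, with a carbon at one end and a sulfur at the other. That is one molecule read.

Now the other molecule. C3 is triple-bonded to N5. C3 also carries a nitrogen, and that nitrogen holds a methyl group and a phenyl group. N5 is the terminal atom of the cyano group.

On the right stands a five-membered ring. Going round it I meet C7, N8, S4, C3 and N5. The acetyl group is still on C7. The nitrogen with the methyl and phenyl groups is still on C3. Two bonds form: C7-N5 and S4-C3. So N5 ends up joined to the carbon bearing the acetyl group, and S4 to the carbon bearing the methyl-phenyl nitrogen. C7-N8 and N5-C3 are drawn triple on the left and stand as ring bonds on the right. The drawing shows the acetyl group and the phenyl ring unchanged. I commit to that map of the atoms.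

As drawn, from left to right, this step is a 1,3-dipolar cycloaddition of a nitrile sulfide to a cyano group.

That settles the connectivity. Now I want the path itself, so I fix my terms. What follows is electronic energy at B3LYP-D3(BJ)/def2-SVP in the gas phase, with each barrier counted from the complex of the two partners, wherever nothing else is named. The charges are IAO charges and the bond orders are of Wiberg's kind, in the IAO basis.

The atoms to watch are C7 and N5 on one side, S4 and C3 on the other. Once 2% of the stretch of the path in which the bonds change lies behind, the electronic energy at B3LYP-D3(BJ)/def2-SVP in the gas phase has come to 10.8 kcal/mol above the complex of the two partners; C7-N5 measures 2.39 Å (bond order 0.08), S4-C3 measures 3.08 Å (0.05).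

Where does the transition state lie? The transition state is reached at 29% of the stretch of the path in which the bonds change. How far have the forming bonds come there? At the transition state the two forming bonds stand, on average, at 21% of their change in bond order; under 40% counts as early and over 60% as late, so it is early; the per cent of the stretch measures something else, the place on the way. How high is the barrier? The calculation gives a barrier of 15.6 kcal/mol in electronic energy above the complex of the two partners at B3LYP-D3(BJ)/def2-SVP in the gas phase. Beside it stands a barrier of 17.8 kcal/mol in electronic energy above the complex of the two partners at ωB97M-V/def2-TZVP//B3LYP-D3(BJ)/def2-SVP in the gas phase. Along the path the bonds change in one stage.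

Now I look at C7-N5 and S4-C3 again. Once 99% of the stretch of the path in which the bonds change lies behind, the electronic energy at B3LYP-D3(BJ)/def2-SVP in the gas phase has come to 36.5 kcal/mol below the complex of the two partners; C7-N5 measures 1.39 Å (bond order 1.20), S4-C3 measures 1.90 Å (1.00). The point at 99% of that stretch is not the path's end: its energy stands 9.7 kcal/mol above the minimum at the product end of the path. For the step as a whole, I write down a reaction energy that comes to -46.2 kcal/mol in electronic energy between the minima at the two ends of the path at B3LYP-D3(BJ)/def2-SVP in the gas phase. This step's reaction energy is better taken from ωB97M-V/def2-TZVP, which on the same geometries gives -55.1 kcal/mol.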